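`[Pd+:4]([c:5]1n(Cc2nc3n(c(=O)c2)c(c(C)s3)C2CC2)nc(c1)C(F)(F)F)(<-[OH:6][B-:1](O)(O)[c:2]1ccc(cc1)F)<-[P:3](C)(C(C)(C)C)C(C)(C)C`

Two aryl groups matter in these notes: the fluorophenyl ring sits on boron B1, and the pyrazole ring, with its trifluoromethyl group, sits on palladium Pd4 through C5. Here is the step: `[Pd+:4]([c:5]1n(Cc2nc3n(c(=O)c2)c(c(C)s3)C2CC2)nc(c1)C(F)(F)F)(<-[OH:6][B-:1](O)(O)[c:2]1ccc(cc1)F)<-[P:3](C)(C(C)(C)C)C(C)(C)C>>[Pd:4]([c:5]1cc(C(F)(F)F)nn1Cc1cc(n2c(C3CC3)c(C)sc2n1)=O)(<-[OH:6][B:1](O)O)(<-[P:3](C(C)(C)C)(C)C(C)(C)C)[c:2]1ccc(F)cc1`

What happens here is an aryl transfer from boron to palladium (a transmetalation). Pd4-C2 forms and C2-B1 breaks. The origin of both geometries and energies is OrbMol v2 (a neural network potential). Boron B1 carries three hydroxyl groups, and the oxygen of one of them, O6, also sits on Pd4. At the start C2 is bound to B1 and already reaches the fourth site on Pd4. Pd4 carries di-tert-butylmethylphosphine through P3. The pyrazole nitrogen next to C5 holds a methylene link to a fused ring system bearing a cyclopropyl group, a methyl group and a ring carbonyl, and that whole arm stays intact from start to end. The drawing puts a positive charge on Pd4 and a negative charge on B1, and both charges are gone in the end structure, where Pd4 holds both aryl groups and boric acid hangs on through O6.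

The forecaster saw a cationic palladium centre holding an electron-poor pyrazolyl carbon, a strongly donating phosphine and the boronate oxygen. The ring of Pd4, O6, B1 and C2 looked preorganised to the forecaster, who judged that the aryl only had to slide across while boron relaxed towards trigonal geometry. The para fluorine seemed to leave the aryl nucleophilic enough, and the anionic boron and cationic metal seemed to make the C2-B1 bond easy to break. The forecaster therefore pictured a modest barrier, paid mainly for ring strain and for crowding between the tert-butyl groups and the aryl. For the end, a strong new metal-carbon bond and the loss of charge separation looked like a large downhill drive, trimmed by the weak contact through O6. Given that drive, the forecaster placed the saddle point somewhat early, with the forming bond still long and the breaking bond clearly stretched.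

The potential stands in for ωB97M-V in def2-TZVPD. Geometry comes first. At the top the four atoms on Pd4 pair off, C2 across from P3 and O6 across from C5. At the outset Pd4-C2 is 2.35 Å, at the top 2.15 Å, at the finish 2.04 Å. On the forming bond at the transition state the forecaster named 2.22 Å, which is 0.07 Å too long. Now the other bond. At the outset C2-B1 is 1.65 Å, at the top 1.99 Å. The forecast of 1.86 Å for the breaking bond at the transition state lay 0.13 Å too short. B1-O6 is 1.55 Å at the outset, 1.48 Å at the top and 1.40 Å at the finish. At the top the angle P3-Pd4-C2 is 174°, at the finish 178°. Pd4-O6 is 2.12 Å at the outset and 2.15 Å at the top. Pd4-P3 passes from 2.28 Å through 2.33 Å at the top to 2.41 Å.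

Energies come next. The scale is gas-phase electronic energy, from the starting minimum, if nothing else is said. The calculation shows a barrier of 9.2 kcal/mol in electronic energy. The path began from one initial conformer. The guess for the barrier in electronic energy, 9.0 kcal/mol, proved 0.2 kcal/mol too low. Adding the vibrational terms gives 7.6 kcal/mol as the free energy of activation at 298 K (low modes after Grimme). The end lies 4.2 kcal/mol below the start in electronic energy. The guess for the end minus the start in electronic energy, -18.0 kcal/mol, proved 13.8 kcal/mol too low. In free energy at 298 K, the end minus the start is -6.1 kcal/mol. The profile also holds a return barrier of 13.4 kcal/mol in electronic energy. The earlier and later steps of the cycle were not computed.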